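`N#C[C:1]1(C#N)[CH2:7][N:6]1c1ccc(C(F)(F)F)cc1`

A: C1-C7 has to break and N6-C7 rises to a double bond; no new bond forms between separate atoms. The whole step is `N#C[C:1]1(C#N)[CH2:7][N:6]1c1ccc(C(F)(F)F)cc1>>N#C[C-:1](C#N)[N+:6](c1ccc(C(F)(F)F)cc1)=[CH2:7]`.

B: Read the reactant for me.

A: `N#C[C:1]1(C#N)[CH2:7][N:6]1c1ccc(C(F)(F)F)cc1` holds a three-membered ring made of one nitrogen and two carbons. C1 carries two cyano groups, C7 is a methylene, and N6 carries an aryl group. On the product side, C1 bears a formal negative charge and N6 a formal positive one, and C1 stays bonded to N6.

B: And the one change between the two reactions?

A: It is the group on N6. One member has 4-(trifluoromethyl)phenyl, with the trifluoromethyl group opposite the ring carbon bonded to N6. The other, `N#CC1(C#N)CN1c1c(F)c(F)c(F)c(F)c1F`, has pentafluorophenyl, with five fluorine atoms on the aryl ring.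

B: The group therefore stands on an atom that is itself in a changing bond, N6-C7, and N6 is bonded to both ends of C1-C7. What does the swap do to the barrier?

A: Energies are given in electronic energy at ωB97M-V/def2-TZVP//B3LYP-D3(BJ)/def2-SVP in the gas phase, unless something else is named, and a barrier is counted from the reactant at its lowest located minimum. In the calculation, from the 4-(trifluoromethyl)phenyl member to the pentafluorophenyl member the barrier in electronic energy above the reactant at its lowest located minimum at ωB97M-V/def2-TZVP//B3LYP-D3(BJ)/def2-SVP in the gas phase goes up by 5.3 kcal/mol, from 33.2 kcal/mol to 38.5 kcal/mol.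

B: Now the two transition states. The bond that breaks is the one to ask about next, and I want a gauge for it. By bond order is meant the Wiberg bond order in the IAO basis, at B3LYP-D3(BJ)/def2-SVP. What share of its change has C1-C7 made in each member?

A: The share of its change in bond order that C1-C7 has made at the transition state of the 4-(trifluoromethyl)phenyl member, 58%, and that at the transition state of the pentafluorophenyl member, 62%, are about the same.

B: And where does each saddle point stand on its path, taken as a whole?

A: For the computed paths, the transition state of the 4-(trifluoromethyl)phenyl member is central, while the transition state of the pentafluorophenyl member is late.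

B: Then the far end of the step. The products are `[CH2:7]=[N+:6](c1ccc(C(F)(F)F)cc1)[C-:1](C#N)C#N` and `[CH2:7]=[N+:6](c1c(F)c(F)c(F)c(F)c1F)[C-:1](C#N)C#N`, each with its separated formal charges on N6 and C1. Where do they lie relative to their reactants?

A: By the calculation, the reaction energy in electronic energy between the separate, relaxed molecules of the two sides at ωB97M-V/def2-TZVP//B3LYP-D3(BJ)/def2-SVP in the gas phase for the 4-(trifluoromethyl)phenyl member, 8.1 kcal/mol, is lower than that for the pentafluorophenyl member, 10.8 kcal/mol.

B: One last look at the two barriers, this time from the method behind the geometries.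

A: There, the barrier in electronic energy above the reactant at its lowest located minimum at B3LYP-D3(BJ)/def2-SVP in the gas phase for the 4-(trifluoromethyl)phenyl member, 25.0 kcal/mol, is lower than that for the pentafluorophenyl member, 29.2 kcal/mol.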